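Across `C[C-:8](C)[N+:4]#[CH:5].C[C:6](C)=[N:1]CC#N>>C[C:8]1(C)[N:4]=[CH:5][C:6](C)(C)[N:1]1CC#N` two bonds have to be made, C5-C6 and C8-N1, and nothing is drawn as breaking. C6-N1 drops to a single bond, and N4-C5 drops from a triple to a double bond. That is the hydrogen member, with a hydrogen on C5 of `[CH:5]#[N+:4][C-:8](C)C`. The methyl member, `C[C:5]#[N+:4][C-:8](C)C`, differs in that one group and meets the same partner, `C[C:6](C)=[N:1]CC#N`. The position has to be pinned down with care. C5 is itself an atom that takes on a new bond, C5-C6, and C8 is joined to C5 through N4.

Three things have to be known. Does the swap of hydrogen for methyl touch the barrier at all? Does it touch the bond at C5 alone, or C8-N1 as well? And does the end of the step stay where it was?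

The drawings end here, and any number needs its terms stated: unless the sentence names something else, read every energy as electronic energy at ωB97M-V/def2-TZVP on geometries from B3LYP-D3(BJ)/def2-SVP in the gas phase and every barrier as measured from the separated molecules. On those terms, going from the hydrogen member to the methyl member lowers the barrier in electronic energy above the separated molecules at ωB97M-V/def2-TZVP//B3LYP-D3(BJ)/def2-SVP in the gas phase by 2.2 kcal/mol, from 2.7 kcal/mol to 0.5 kcal/mol. A check on the same pair: the barrier in electronic energy above the separated molecules at B3LYP-D3(BJ)/def2-SVP in the gas phase for the hydrogen member, -0.9 kcal/mol, is higher than that for the methyl member, -3.5 kcal/mol.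

A barrier is one number, and each transition state now has to be opened bond by bond. The change sits on C5, and the bond to ask about next is C5-C6. What distance separates these two atoms in each member? C5-C6 at the transition state of the hydrogen member, 2.11 Å, is shorter than that bond at the transition state of the methyl member, 2.15 Å. Does the difference stop at C5, then? The other new bond, C8-N1, has to be looked at: C8-N1 at the transition state of the methyl member, 2.64 Å, is longer than that bond at the transition state of the hydrogen member, 2.57 Å.

Distances need a companion measure of progress along the path: bond orders are Wiberg bond orders in the IAO basis, at B3LYP-D3(BJ)/def2-SVP. Which of the two new bonds has come further in each member? At the transition state of the hydrogen member, C5-C6 is further along than C8-N1, and at the transition state of the methyl member, C5-C6 is further along than C8-N1. Where on the path do these saddle points stand? In the calculation, the transition state is early in both members. How do the members compare in the progress of each bond? The two members are about the same in the share of its change in bond order that C5-C6 has made and the share of its change in bond order that C8-N1 has made, all at the transition state.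

Where does the step end, once both bonds are complete? Here the reaction energy in electronic energy between the separate, relaxed molecules of the two sides at ωB97M-V/def2-TZVP//B3LYP-D3(BJ)/def2-SVP in the gas phase for the methyl member, -67.8 kcal/mol, is lower than that for the hydrogen member, -65.0 kcal/mol.

Does the C8-N1 distance at the transition state go along with the barrier here?

In this pair the lower barrier in electronic energy above the separated molecules at ωB97M-V/def2-TZVP//B3LYP-D3(BJ)/def2-SVP in the gas phase goes with the longer C8-N1 distance at the transition state.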